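Student: In `COC[CH2:5][CH2:3][Se@@:8](C)=[O:2]>>COC[CH:5]=[CH2:3].C[Se:8][OH:2]`, which bonds have to be made and which have to be broken?

Tutor: H5-O2 has to be made, and H5-C5 and C3-Se8 have to be broken. The step drawn here, read from left to right, is a selenoxide syn elimination. Take the left side: one molecule, `COC[CH2:5][CH2:3][Se@@:8](C)=[O:2]`, a selenoxide. Se8 carries three groups as drawn: a methyl group, O2 on a double bond, and the chain through C3. It is drawn as a stereocentre. C3 is a methylene carbon joined to Se8 and to C5. C5 is a methylene carbon too; H5 is one of its two hydrogens, and its further substituent is a methoxymethyl group. The right side has two molecules. One is `[CH2:3]=[CH:5]COC`, allyl methyl ether. In it C5-C3 rises to a double bond, with C3 as the terminal methylene and the methoxymethyl group on C5. The other is `C[Se:8][OH:2]`, where Se8 keeps its methyl group. H5 passes from C5 to O2, which becomes a hydroxyl group on selenium, and Se8-O2 drops to a single bond.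

All energies are electronic energies in the gas phase; one set of geometries, optimised at B3LYP-D3(BJ)/def2-SVP, serves both levels; each reaction energy is taken between the separate, relaxed molecules of the two sides. At M06-2X/def2-TZVP this step's reaction energy is 3.0 kcal/mol; at ωB97M-V/def2-TZVP it is 3.6 kcal/mol: a shift of +0.6 kcal/mol. Within the class, over 99 counted steps, the same change of level shifts the reaction energy by +1.0 kcal/mol in the median, by +0.6 kcal/mol to +1.4 kcal/mol in eight of ten; this step is among those counted and lies at the lower end of that span. On a further step of the class, the reaction energy at ωB97M-V/def2-TZVP is estimated as the one at M06-2X/def2-TZVP plus 1.0 kcal/mol, usually to within 0.4 kcal/mol, as far as that span reaches from the median; what the margin covers is the shift's spread among the counted steps, not the error of either level. For this step the rule yields 3.0 kcal/mol plus 1.0 kcal/mol, that is 4.0 kcal/mol; the calculation at ωB97M-V/def2-TZVP has 3.6 kcal/mol, 0.4 kcal/mol away, inside the margin.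

How often such an estimate holds was counted on some computed cases of the class; for further cases it may hold less often.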